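`[H]/N=[C:1](/[N:9](C)[C:5]#C)[N:8](C)C`

The bonds to be made and broken are N8-C5, N9-C5 and N8-C1: what does the step `[H]/N=[C:1](/[N:9](C)[C:5]#C)[N:8](C)C>>C[N:9]=[C:1]=N.C#[C:5][N:8](C)C` do with them, and what is its barrier?

A class here gathers steps in which the same bonds change; in this step a carbon-nitrogen bond forms, two carbon-nitrogen bonds break and a carbon-nitrogen single bond becomes a double bond; its fellow members are steps that start from one molecule, from a public data set, recomputed here. Membership goes by the changing bonds and by which of them share an atom, not by what else the molecule bears; the largest member has 10 non-hydrogen atoms.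

The reactant `[H]/N=[C:1](\[N:8](C)C)[N:9](C)[C:5]#C` is a guanidine. Its central carbon C1 carries three nitrogens: an imine nitrogen that bears one hydrogen and is joined to C1 by a double bond; N8, which bears two methyl groups; and N9, which bears one methyl group and an ethynyl group. The ethynyl group is attached through C5, the inner carbon of its carbon-carbon triple bond, and its outer carbon bears a hydrogen. N8 and C5 are linked through C1 and N9. N8-C5 forms, and the ethynyl group passes from N9 to N8. N9-C5 breaks, N8-C1 breaks, and N9-C1 rises to a double bond. At the saddle point the reacting atoms C1, N8, C5 and N9 form a ring of four atoms. The step gives two molecules. One is the carbodiimide `C[N:9]=[C:1]=N`, in which C1 bears two nitrogens, each by a double bond. The other is the ynamine `C#[C:5][N:8](C)C`, in which N8 now bears C5 beside its two methyl groups.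

Counted from the minimum at the reactant end of the path: electronic energies, gas phase, geometries from B3LYP-D3(BJ)/def2-SVP throughout. This step's barrier reads 59.5 kcal/mol at M06-2X/def2-TZVP and 58.4 kcal/mol at ωB97M-V/def2-TZVP, a move by -1.1 kcal/mol. Eight of ten of the 162 steps of its class computed alike show a move between -1.9 kcal/mol and -0.5 kcal/mol, with a median of -1.2 kcal/mol: this step lies inside that span. What carries over to a next step computed alike is the barrier at M06-2X/def2-TZVP plus the class's median, with an allowance of 0.7 kcal/mol, as an estimate of the barrier at ωB97M-V/def2-TZVP: eight of ten or more of the counted steps lay inside. 1.1 kcal/mol is this step's miss with nothing added, 0.1 kcal/mol its miss with the median added (59.5 kcal/mol gives 58.3 kcal/mol, against 58.4 kcal/mol at ωB97M-V/def2-TZVP); the second is within the allowance. This step belongs to the 162 steps counted.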